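`CC(=O)/[CH:5]=[N+:7](/C)[O-:6].COC(=O)CC[C:3]#[CH:1]>>COC(=O)CC[C:3]1=[CH:1][C@H:5](C(C)=O)[N:7](C)[O:6]1`

`CC(=O)/[CH:5]=[N+:7](/C)[O-:6].CCOC(=O)C[C:3]#[CH:1]>>CCOC(=O)C[C:3]1=[CH:1][C@H:5](C(C)=O)[N:7](C)[O:6]1`

Read from left to right, both reactions drawn here are of one class: each is a 1,3-dipolar cycloaddition of a nitrone to an alkyne.

What stays the same in both reactions is the nitrone and the way it joins the alkyne. In the nitrone, C5 carries an acetyl group and one hydrogen and is double-bonded to N7. N7 carries a methyl group and a formal positive charge, and O6, singly bonded to N7, carries a formal negative charge. Each alkyne is terminal: C1 bears a hydrogen, and C3 bears a methylene carbon. In the (methoxycarbonyl)methyl member and the ethoxycarbonyl member alike, two bonds form, C5-C1 and O6-C3, and no bond breaks. C5-N7 drops to a single bond, and the triple bond C1-C3 becomes a double bond. The one group that is changed stands on the methylene carbon: a (methoxycarbonyl)methyl group in the (methoxycarbonyl)methyl member, an ethoxycarbonyl group in the ethoxycarbonyl member. It sits one carbon away from C3, an atom that gains a bond, and it is attached to none of the atoms of the new bonds. Each product contains a five-membered ring of O6, N7, C5, C1 and C3. In that ring, C5 is a stereocentre bearing the acetyl group and a hydrogen, N7 bears the methyl group, and C3 bears the methylene carbon with the changed group.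

The geometries come from B3LYP-D3(BJ)/def2-SVP for both levels; every barrier below is an electronic energy in the gas phase; both members' barriers are counted from the separated molecules; at 1.0 kcal/mol or less a gap counts as too close to call.

The (methoxycarbonyl)methyl member comes to a barrier of 5.6 kcal/mol at B3LYP-D3(BJ)/def2-SVP, the ethoxycarbonyl member to one of 4.3 kcal/mol: the two lie 1.3 kcal/mol apart, and the ethoxycarbonyl member has the lower barrier.

At B3LYP-D3(BJ)/def2-TZVP the barrier is 11.4 kcal/mol for the (methoxycarbonyl)methyl member and 9.5 kcal/mol for the ethoxycarbonyl member; the gap is 1.9 kcal/mol, and the lower barrier is the ethoxycarbonyl member's.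

Set against B3LYP-D3(BJ)/def2-SVP, B3LYP-D3(BJ)/def2-TZVP moves the (methoxycarbonyl)methyl member's barrier by +5.8 kcal/mol and the ethoxycarbonyl member's by +5.2 kcal/mol; with its sign, as the ethoxycarbonyl member's barrier less the (methoxycarbonyl)methyl member's, the gap reads -1.3 kcal/mol and then -1.9 kcal/mol: a move of 0.6 kcal/mol.

With 438 pairs of 420 reactions of this class counted, a gap moves by 0.4 kcal/mol in the median where a barrier moves by 4.9 kcal/mol (sizes alone), and by 0.8 kcal/mol or less in eight pairs of ten; taken over the 285 pairs whose gap is called at B3LYP-D3(BJ)/def2-SVP: the same order at B3LYP-D3(BJ)/def2-TZVP in 253, the other order in none, too close to call in 32; this pair is among those counted.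

As for a further pair of this class, the estimate of the gap at B3LYP-D3(BJ)/def2-TZVP is the gap at B3LYP-D3(BJ)/def2-SVP, to within 0.8 kcal/mol in eight cases of ten; against a gap's 0.4 kcal/mol, a barrier's own median move is 4.9 kcal/mol: twice as much or more; what is counted is what the change of level does to a pair's gap, not the error of either level.

This pair's gap moves by 0.6 kcal/mol, within the allowance of 0.8 kcal/mol; the ethoxycarbonyl member has the lower barrier at B3LYP-D3(BJ)/def2-SVP and at B3LYP-D3(BJ)/def2-TZVP alike: the order holds.

How often such an estimate holds was counted on some computed cases of the class; for further cases it may hold less often.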